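Bonds to make and bonds to change, by label, in `Cl[C:7]#[N+:9][O-:4].COC(=O)[C:8]#[C:3]C(F)(F)F>>COC(=O)[c:8]1[c:7](Cl)[n:9][o:4][c:3]1C(F)(F)F`: C7-C8 and O4-C3 are new, and C7-N9, C8-C3 and N9-O4 are the three existing ones in play. As drawn, from left to right, this step is a 1,3-dipolar cycloaddition of a nitrile oxide to an alkyne.

Take the nitrile oxide, `Cl[C:7]#[N+:9][O-:4]`. It is a short chain: chlorine on C7, a triple bond C7-N9, and O4 at the end, bonded to N9 alone. N9 carries the formal plus charge and O4 the formal minus charge, and the molecule as a whole is neutral. C7 has two neighbours, chlorine and N9. This molecule holds no hydrogen.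

The alkyne, `COC(=O)[C:8]#[C:3]C(F)(F)F`, has the triple bond C8-C3 with a substituent at each end and no hydrogen on either carbon. C8 bears the methyl ester group through its carbonyl carbon, and C3 bears the trifluoromethyl group.

The drawing pairs the ends in one particular way: C7, with its chlorine, bonds to the ester-bearing C8, and O4 bonds to C3, the carbon with the trifluoromethyl group. At the saddle point the reacting atoms C7, N9, O4, C3 and C8 form a ring of five atoms.

The product, `COC(=O)[c:8]1[c:7](Cl)[n:9][o:4][c:3]1C(F)(F)F`, has a new ring of five atoms, closed by C7-C8 and O4-C3, with N9 and O4 as neighbours in it. C7-N9 and C8-C3 are now ring bonds. C7 bears the chlorine, C8 the ester group and C3 the trifluoromethyl group, while N9 and O4 carry no formal charge.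

Geometries from B3LYP-D3(BJ)/def2-SVP; on them electronic energies in the gas phase, barriers from the separated molecules. At B3LYP/def2-SVP this step's barrier is 9.9 kcal/mol, at B3LYP-D3(BJ)/def2-SVP 3.1 kcal/mol: a move by -6.8 kcal/mol. For that change the class's median is -6.8 kcal/mol over 111 steps computed alike; eight of ten lie between -8.5 kcal/mol and -5.2 kcal/mol; this step lies inside that span. Add the class's median to a barrier at B3LYP/def2-SVP: in eight of ten or more of these steps the sum lay within 1.7 kcal/mol of the barrier at B3LYP-D3(BJ)/def2-SVP; on a next step of the class allow for as much. On this step itself 9.9 kcal/mol with the median added gives 3.1 kcal/mol, 0.0 kcal/mol from the 3.1 kcal/mol at B3LYP-D3(BJ)/def2-SVP: within that allowance; taken as it is, the barrier at B3LYP/def2-SVP misses that at B3LYP-D3(BJ)/def2-SVP by 6.8 kcal/mol; this step is itself among the 111 steps counted.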